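In `CO/[CH:5]=[CH:7]/[CH2:3][S:2][C:1]#[N:4]>>CO[C@H:5]([CH:7]=[CH2:3])[N:4]=[C:1]=[S:2]`, a methoxy group sits on C5, which is doubly bonded to C7, and C7 is joined to the methylene carbon C3. C3 carries S2, and S2 carries the cyano group, with C1 triple-bonded to N4. The new bond is N4-C5, and S2-C3 breaks. C5-C7 drops to a single bond, while C3-C7 rises to a double bond and C1-S2 rises to a double bond. The reacting atoms form a ring of six atoms in the transition state.

The step drawn here, read from left to right, is a [3,3]-sigmatropic rearrangement of an allylic cyanate or thiocyanate to an isocyanate or isothiocyanate.

From the structures the forecaster reasoned that the step should run clearly downhill. It argued that the carbon-sulfur single bond of the thiocyanate would be weak. It expected the new carbon-nitrogen and carbon-sulfur double bonds to gain more than the lost triple bond would cost. The methoxy group should add a small extra contribution. The terminal vinyl group of the product should give a little of that back.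

For the barrier, the forecaster mistakenly expected the methoxy group to make C5 nucleophilic, though in an enol ether the nucleophilic carbon is the far one, here C7. It reasoned that this supposed nucleophilicity of C5 would help N4-C5 form. It expected S2-C3 to break slightly ahead, with the oxygen lone pair easing the charge that would build up. It thought the bond from sulfur to C3 would be weak and polarizable. The barrier should sit below those of the all-carbon and oxygen analogs. The donor group should take it lower still.

Now the numbers, and a convention for reading them: unless the sentence names something else, read every energy as electronic energy at ωB97M-V/def2-TZVP on geometries from B3LYP-D3(BJ)/def2-SVP in the gas phase and every barrier as measured from the reactant at its lowest located minimum.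

The saddle point lies at a barrier of 19.2 kcal/mol at ωB97M-V/def2-TZVP//B3LYP-D3(BJ)/def2-SVP in the gas phase, in electronic energy, above the reactant at its lowest located minimum. The blind forecast of 22.0 kcal/mol for the barrier in electronic energy above the reactant at its lowest located minimum at ωB97M-V/def2-TZVP//B3LYP-D3(BJ)/def2-SVP in the gas phase came out 2.8 kcal/mol too high.

Now up the ladder of energies. Next stands a barrier of 18.5 kcal/mol at ωB97M-V/def2-TZVP//B3LYP-D3(BJ)/def2-SVP in the gas phase, in electronic energy with zero-point energy, above the reactant at its lowest located minimum. Enthalpy comes after that, with a barrier of 18.2 kcal/mol at ωB97M-V/def2-TZVP//B3LYP-D3(BJ)/def2-SVP in the gas phase, in enthalpy, above the reactant at its lowest located minimum.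

The free energy of activation is the gap in free energy between the saddle point and the reactant, the quantity that goes into a rate expression.

The harmonic treatment gives a barrier of 19.6 kcal/mol at ωB97M-V/def2-TZVP//B3LYP-D3(BJ)/def2-SVP in the gas phase, in free energy (harmonic, 1 atm), above the reactant at its lowest located minimum. At B3LYP-D3(BJ)/def2-SVP in the gas phase, free energy (harmonic, 1 atm) in place of electronic energy moves the barrier, counted from the reactant at its lowest located minimum, by 0.4 kcal/mol: the two values count as about the same. The low modes, handled on their own, give a barrier of 19.0 kcal/mol at ωB97M-V/def2-TZVP//B3LYP-D3(BJ)/def2-SVP in the gas phase, in free energy (low modes after Grimme, 1 atm), above the reactant at its lowest located minimum. The standard state is the last switch on this ladder: the harmonic route gives a barrier of 19.6 kcal/mol at ωB97M-V/def2-TZVP//B3LYP-D3(BJ)/def2-SVP in the gas phase, in free energy (harmonic, 1 M), above the reactant at its lowest located minimum, and the low-mode route gives a barrier of 19.0 kcal/mol at ωB97M-V/def2-TZVP//B3LYP-D3(BJ)/def2-SVP in the gas phase, in free energy (low modes after Grimme, 1 M), above the reactant at its lowest located minimum.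

Where does the count begin? All of the above starts from the reactant at its lowest located minimum. The path itself begins at a minimum of its own, and from that point the climb comes out as a barrier of 17.5 kcal/mol at ωB97M-V/def2-TZVP//B3LYP-D3(BJ)/def2-SVP in the gas phase, in electronic energy, above the minimum at the reactant end of the path.

Now where the step leads. The step has a reaction energy of -1.3 kcal/mol at ωB97M-V/def2-TZVP//B3LYP-D3(BJ)/def2-SVP in the gas phase, in electronic energy, between the reactant and the product, each at its lowest located minimum. On the energy of the whole step, the blind forecast of -9.0 kcal/mol for the reaction energy in electronic energy between the reactant and the product, each at its lowest located minimum at ωB97M-V/def2-TZVP//B3LYP-D3(BJ)/def2-SVP in the gas phase came out 7.7 kcal/mol too low. The path has a reaction energy of -2.9 kcal/mol at ωB97M-V/def2-TZVP//B3LYP-D3(BJ)/def2-SVP in the gas phase, in electronic energy, between the minima at the two ends of the path. The geometry method gives a reaction energy of -8.3 kcal/mol at B3LYP-D3(BJ)/def2-SVP in the gas phase, in electronic energy, between the minima at the two ends of the path.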